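Here is today's case on the board: `C[Si](C)(C)[C:1]1=[CH:5][C:3](=O)[C@@H:7]1F>>C[Si](C)(C)/[C:1]([CH:5]=[C:3]=O)=[CH:7]/F`. What strikes you when you have only those two structures to go on? The forecaster thought of a four-membered ring that would open, with a fluorine on the saturated carbon C7 and a silyl group on the alkene carbon C1.

The step drawn here, read from left to right, is an electrocyclic ring opening of a cyclobutenone to a vinylketene.

Read the changes off the drawing: C3-C7 breaks, C3-C5 rises to a double bond, C1-C7 rises to a double bond, and C5-C1 drops to a single bond. The oxygen stays on C3, the silyl group stays on C1 and the fluorine stays on C7.

How high should the climb be? The forecaster argued that a strongly electron-withdrawing fluorine on C7 would stabilise the sigma bond and raise the barrier somewhat. The forecaster reasoned that the silyl group on C1 would weaken the neighbouring pi bond slightly and lower the barrier a little. The forecaster concluded with a single figure for the barrier.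

What about the breaking bond at the saddle point? The forecaster pictured C3-C7 stretched well beyond a normal single bond but with its two carbons still some way from separation. And the look of the transition state? The forecaster assumed a step close to thermoneutral that would need significant geometric reorganisation. It concluded that the transition state should sit central on the path.

Now put those thoughts aside and turn to the calculation. Before you read any energy, you need its terms: barriers are counted from the reactant at its lowest located minimum; unless something else is named they are given in electronic energy, in the gas phase, at PBE0-D3(BJ)/def2-SVP//B3LYP-D3(BJ)/def2-SVP.

How high is the climb, then? The calculation arrives at a barrier in electronic energy above the reactant at its lowest located minimum at PBE0-D3(BJ)/def2-SVP//B3LYP-D3(BJ)/def2-SVP in the gas phase that comes to 38.6 kcal/mol. The blind forecast of 30.0 kcal/mol for the barrier in electronic energy above the reactant at its lowest located minimum at PBE0-D3(BJ)/def2-SVP//B3LYP-D3(BJ)/def2-SVP in the gas phase was 8.6 kcal/mol too low.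

What lies on the other side? For the two ends of the step you get a -3.5 kcal/mol reaction energy in electronic energy between the separate, relaxed molecules of the two sides at PBE0-D3(BJ)/def2-SVP//B3LYP-D3(BJ)/def2-SVP in the gas phase.

Turn now to the geometry, and start from the bond that breaks. In the optimised structures you find C3-C7 at 1.57 Å at the reactant end of the path and then C3-C7 at 2.11 Å at the transition state. The forecast of 2.10 Å for C3-C7 was 0.01 Å too short, which counts as a hit.

How much of that bond is left? You need one definition for that: by bond order is meant the Wiberg bond order in the IAO basis, by charge the IAO charge, at B3LYP-D3(BJ)/def2-SVP. The computed structure has a bond order of 0.41 for C3-C7 at the transition state. C3-C7 has covered 58% of the way to its product bond order.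

What of the other ring bonds? Here you read a bond order of 1.34 for C3-C5, a bond order of 1.31 for C1-C7 and a bond order of 1.40 for C5-C1.

Now the two carbons of the breaking bond. The carbonyl carbon shows 0.35 e on C3 at the reactant end of the path and 0.39 e on C3 at the transition state. The carbon bearing the fluorine shows 0.13 e on C7 at the reactant end of the path and 0.06 e on C7 at the transition state.

Does the path break into parts? Along the path the bonds change in one stage.

That leaves one question: where on the path does the saddle point lie? The blind forecast that the transition state would be central holds: this is a central transition state.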